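Start with the groups on the reacting atoms, as this drawing has them: `O=[C:4]=[CH:1]Cl.CCO[CH:7]=[CH2:8]>>CCO[C@@H:7]1[C@@H:1](Cl)[C:4](=O)[CH2:8]1`. As drawn, from left to right, this step is a [2+2] cycloaddition of a ketene with an alkene to a cyclobutanone. What sits on C1? A chlorine and one hydrogen, and C1 is doubly bonded to C4, the ketene carbon that carries the oxygen. What about the other partner? You have ethyl vinyl ether: C7 bears the ethoxy group, through its oxygen, and one hydrogen, and C8 is the methylene end. On the product side you find one molecule, a ring of four carbons. Which bonds are new? C1-C7 forms, and C4-C8 forms. Which are gone? Two double bonds: C1-C4 drops to a single bond, and C8-C7 drops to a single bond. C4 is now the ketone carbon. The chlorine and the ethoxy group stand on neighbouring ring carbons, and the drawing gives both C1 and C7 a defined configuration. The geometries come from B3LYP-D3(BJ)/def2-SVP and stay the same at both levels; the comparison is of electronic energies in the gas phase; by reaction energy is meant the difference between the separate, relaxed molecules of the two sides. At M06-2X/def2-TZVP this step's reaction energy is -30.4 kcal/mol; at ωB97M-V/def2-TZVP it is -33.0 kcal/mol, a shift of -2.6 kcal/mol. In this class, with 85 steps counted, the same change of level shifts the reaction energy by -2.9 kcal/mol in the median, by -3.6 kcal/mol to -2.5 kcal/mol in eight of ten; this step is among those counted and lies inside that span. For a further step in this class, take 2.9 kcal/mol off its reaction energy at M06-2X/def2-TZVP to estimate the one at ωB97M-V/def2-TZVP; 0.7 kcal/mol is the margin, that span's farthest reach from its median; the margin tells how well the one level can stand in for the other in this class, not how accurate either is. This step by the rule: -30.4 kcal/mol less 2.9 kcal/mol comes to -33.3 kcal/mol; at ωB97M-V/def2-TZVP the calculation gives -33.0 kcal/mol, 0.3 kcal/mol away, inside the margin.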